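What barrier and what transition state belong to the step `CS[C:9](=[S:8])[O:6][CH2:7][C@@H:4](C)c1ccc(F)cc1>>CS[C:9]([SH:8])=[O:6].C[C:4](c1ccc(F)cc1)=[CH2:7]`?

The forecaster pictured one cyclic movement in which S8 would take H4 from C4 and C7-O6 would break. As drawn, from left to right, this step is a Chugaev elimination.

The drawn structures give the frame. C4 carries H4, a methyl group and a para-fluorophenyl ring, and it is joined to the methylene carbon C7. C7 is bonded to O6, and O6 to C9. C9 is double-bonded to S8 and also carries a sulfur-bound methyl group. H4-S8 forms, while H4-C4 and C7-O6 break. C4-C7 rises to a double bond, O6-C9 rises to a double bond, and C9-S8 drops to a single bond.

The forecaster reasoned that the double bond between C4 and C7 would be conjugated with the ring, which should stabilise the transition state and lower the barrier. The forecaster reasoned that H4 should transfer readily from a benzylic tertiary carbon. The forecaster expected S8 to accept that hydrogen readily as a soft base. The forecaster reasoned that cleavage at the primary carbon C7 would bring little carbocation character, so the step should stay concerted. The barrier was expected to lie toward the lower end of the range the forecaster had in mind. The forecaster guessed a stretched H4-C4 and a stretched C7-O6 at the saddle point, with both bonds expected to be partly broken. The forecaster judged that the transition state would be central.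

In the calculation a saddle point with a single imaginary frequency of 532i cm-1 links the two ends, and the path has a single stage. H4, C4, C7, O6, C9 and S8 form its ring of six atoms.

Take the carbon-hydrogen bond at C4: the optimised structures have H4-C4 measuring 1.10 Å at the reactant end of the path and H4-C4 measuring 1.25 Å at the transition state. The forecast of 1.35 Å for H4-C4 turned out 0.10 Å too long, which counts as a hit.

The carbon-oxygen bond comes next, and the computed structures carry C7-O6 measuring 1.44 Å at the reactant end of the path and C7-O6 measuring 2.01 Å at the transition state. For this bond, the forecast of 1.95 Å for C7-O6 turned out 0.06 Å too short, which counts as a hit.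

Sulfur and hydrogen meet with H4-S8 measuring 1.78 Å and H4-S8 measuring 1.35 Å at the product end of the path. Along the path H4-C4 and H4-S8 change together. H4-S8 makes up 43% of the stretching of the three forming and breaking bonds in the imaginary mode, H4-C4 makes up 41% of the stretching of the three forming and breaking bonds in the imaginary mode and C7-O6 makes up 17% of the stretching of the three forming and breaking bonds in the imaginary mode.

On the question of progress, bond orders are Wiberg bond orders in the IAO basis and charges are IAO charges, at B3LYP-D3(BJ)/def2-SVP. The saddle point carries H4-S8 with a bond order of 0.33 at the transition state, H4-C4 with a bond order of 0.54 and C7-O6 with a bond order of 0.36. The bond order of H4-C4 at the transition state, 0.54, is larger than that of C7-O6, 0.36. Around the ring stand C4-C7 with a bond order of 1.29 at the transition state, O6-C9 with a bond order of 1.49 and C9-S8 with a bond order of 1.31. H4-S8 has made 34% of its change in bond order, H4-C4 has made 41% of its change in bond order and C7-O6 has made 60% of its change in bond order. At the transition state, H4-S8 is less advanced than C7-O6, and at the transition state, H4-C4 is less advanced than C7-O6. On average the three forming and breaking bonds stand at 45% of their change in bond order at the transition state, with a synchronicity of 0.84 at the transition state. The blind forecast that the transition state would be central holds: this is a central transition state.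

That leaves the height of the climb. Unless something else is named, barriers are counted from the minimum at the reactant end of the path and given in electronic energy, in the gas phase, at ωB97M-V/def2-TZVP//B3LYP-D3(BJ)/def2-SVP. Overall the step carries a reaction energy that comes to 4.1 kcal/mol between the minima at the two ends of the path, in electronic energy at ωB97M-V/def2-TZVP//B3LYP-D3(BJ)/def2-SVP in the gas phase. For the polar medium, the barrier, counted from the reactant at its lowest located minimum, falls by 1.5 kcal/mol on the way from the gas phase into the SMD (solvation model based on density) continuum model of acetonitrile, at B3LYP-D3(BJ)/def2-SVP, in electronic energy. For the other medium, the barrier, counted from the reactant at its lowest located minimum, moves by 0.7 kcal/mol on the way from the gas phase into the SMD (solvation model based on density) continuum model of toluene, at B3LYP-D3(BJ)/def2-SVP, in electronic energy: the two values count as about the same. Keeping the structures of the saddle point and of the minima on both sides as B3LYP-D3(BJ)/def2-SVP gave them, the barrier in electronic energy above the minimum at the reactant end of the path in the gas phase is 39.0 kcal/mol at B3LYP-D3(BJ)/def2-SVP, 45.5 kcal/mol at M06-2X/6-311+G(d,p), 45.8 kcal/mol at M06-2X/def2-TZVP, 41.3 kcal/mol at PBE0-D3(BJ)/def2-SVP and 44.4 kcal/mol at ωB97M-V/def2-TZVP. The blind forecast of 33.0 kcal/mol for the barrier in electronic energy above the minimum at the reactant end of the path at ωB97M-V/def2-TZVP//B3LYP-D3(BJ)/def2-SVP in the gas phase turned out 11.4 kcal/mol too low.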